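What could the forecaster see, and what was hidden from it? It saw two drawn molecules, the list of bonds that change and the question asked; it saw no number. The structures are `[CH3:4][C:6]#[N:10]` and `[NH2:5][C:8]#[CH:11]`, and partner A is `[CH3:4][C:6]#[N:10]`, which bears H4, C4, C6 and N10, and partner B is `[CH:11]#[C:8][NH2:5]`, which bears N5, H5, C8 and C11. Read off the drawing, H4 leaves the methyl carbon C4 and H4-C11 forms at the terminal alkyne carbon, while H5 leaves the amine nitrogen N5 and N10-H5 forms at the nitrile nitrogen. C4-H4 breaks and N5-H5 breaks, and both molecules end as `C=C=N`. The reacting atoms form a ring of eight atoms at the transition state.

From this the forecaster reasoned that the two hydrogen transfers would be unequal. It thought the passage of H5 between the two nitrogens should be the easy part, so that this hydrogen would already be past the middle of its way at the saddle point. It expected the passage of H4 between the two carbons to be the costly part and to trail. The forecaster concluded that the cost of stretching the methyl bond to hydrogen should make the barrier that of an uncatalysed tautomerisation at carbon. The forecaster pictured the saddle point around the middle of the path.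

What has to be known to test this? To begin with, where H5 sits. The optimised saddle point has an N10-H5 distance of 1.48 Å at the transition state, set against an N10-H5 distance of 1.03 Å at the product end of the path. On that distance, the blind forecast of 1.18 Å for N10-H5 at the transition state is 0.30 Å shorter than the calculated value. The bond that H5 is leaving comes next: the same structure shows an N5-H5 distance of 1.16 Å, set against an N5-H5 distance of 1.02 Å at the reactant end of the path. The blind forecast of 1.38 Å for N5-H5 at the transition state is 0.22 Å longer than the calculated value.

And where is H4? The geometry has an H4-C11 distance of 1.17 Å and a C4-H4 distance of 1.96 Å.

Lengths are one measure; how much bonding stands there is another, and for it a convention is needed: bond orders are Wiberg bond orders in the IAO basis and charges are IAO charges, at B3LYP-D3(BJ)/def2-SVP. By that measure N10-H5 stands at 32% of its change in bond order at the transition state, and N5-H5 stands at 35% of its change in bond order. For the other hydrogen, H4-C11 stands at 78% of its change in bond order, and C4-H4 stands at 83% of its change in bond order. As for the sequence, along the path N10-H5 lags behind H4-C11. The forecaster's guess that H4 would trail, with H5 already past the middle of its way, does not hold. Which motion carries the system over the top? The saddle point has a single imaginary frequency of 1175i cm-1, and of the stretching of the four forming and breaking bonds in the imaginary mode, N10-H5 makes up 55%. How far along is the whole? On average the four forming and breaking bonds stand at 57% of their change in bond order at the transition state. Regarding the place of the saddle point on the path, the blind forecast that the transition state would be central holds: this is a central transition state.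

How high is it, then? A convention again: what follows is electronic energy at ωB97M-V/def2-TZVP on geometries from B3LYP-D3(BJ)/def2-SVP in the gas phase wherever nothing else is named, with each barrier counted from the separated molecules. What does each molecule pay to reach its shape at the saddle point? The 79.3 kcal/mol of electronic energy to distort partner A, the 24.5 kcal/mol of electronic energy to distort partner B and the electronic interaction energy of -68.2 kcal/mol between them add up to the barrier of 35.6 kcal/mol in electronic energy above the separated molecules at B3LYP-D3(BJ)/def2-SVP in the gas phase. In the calculation the step has a barrier in electronic energy above the separated molecules at ωB97M-V/def2-TZVP//B3LYP-D3(BJ)/def2-SVP in the gas phase that comes to 45.7 kcal/mol. For this height, the blind forecast of 44.0 kcal/mol for the barrier in electronic energy above the separated molecules at ωB97M-V/def2-TZVP//B3LYP-D3(BJ)/def2-SVP in the gas phase lies 1.7 kcal/mol under the calculated value and counts as a hit.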